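`FC(F)(F)C1CC[C:4](=[O+:6][O-:1])CC1`

A: The bonds at stake are C4-O1 and C4-O6, in `FC(F)(F)C1CC[C:4](=[O+:6][O-:1])CC1>>FC(F)(F)C1CC[C:4]2(CC1)[O:1][O:6]2`. C4-O1 forms, and C4-O6 drops to a single bond.

B: What do the two ends look like?

A: On the left, C4 is a carbon of a six-membered carbocycle, and it carries a double bond to O6. O6 bears the positive formal charge, and O1, at the end of the chain, bears the negative one. The trifluoromethyl group stands on the ring carbon opposite C4. On the right, C4, O1 and O6 make up a three-membered ring, C4 belongs to both rings, and the formal charges are gone. As drawn, from left to right, this step is a closure of a carbonyl oxide to a dioxirane.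

B: Where was the saddle point located?

A: The saddle point and the minima on both sides were optimised at B3LYP-D3(BJ)/def2-SVP. Every other level is a single point on those geometries.

B: Then three questions stay open. How high is the barrier, what is the energy of the whole step, and how far do those numbers differ from level to level?

A: The setting, unless another is named: electronic energy, B3LYP-D3(BJ)/def2-SVP, the gas phase, with a barrier measured from the reactant at its lowest located minimum. The ring closure has to pass a 22.2 kcal/mol barrier at B3LYP-D3(BJ)/def2-SVP in the gas phase, in electronic energy, above the reactant at its lowest located minimum. For the whole step, the calculation finds a reaction energy of -21.5 kcal/mol at B3LYP-D3(BJ)/def2-SVP in the gas phase, in electronic energy, between the reactant and the product, each at its lowest located minimum.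

B: Take the basis set next. What comes out at B3LYP-D3(BJ)/def2-TZVP?

A: The closure now needs a 21.1 kcal/mol barrier at B3LYP-D3(BJ)/def2-TZVP//B3LYP-D3(BJ)/def2-SVP in the gas phase, in electronic energy, above the reactant at its lowest located minimum. Set against B3LYP-D3(BJ)/def2-SVP, B3LYP-D3(BJ)/def2-TZVP//B3LYP-D3(BJ)/def2-SVP lowers the barrier, counted from the reactant at its lowest located minimum, by 1.1 kcal/mol; both barriers are in electronic energy in the gas phase. The whole step comes with a reaction energy of -19.5 kcal/mol at B3LYP-D3(BJ)/def2-TZVP//B3LYP-D3(BJ)/def2-SVP in the gas phase, in electronic energy, between the reactant and the product, each at its lowest located minimum.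

B: Now another name altogether: M06-2X/6-311+G(d,p).

A: Here the closure has a 22.0 kcal/mol barrier at M06-2X/6-311+G(d,p)//B3LYP-D3(BJ)/def2-SVP in the gas phase, in electronic energy, above the reactant at its lowest located minimum. Set against B3LYP-D3(BJ)/def2-SVP, M06-2X/6-311+G(d,p)//B3LYP-D3(BJ)/def2-SVP moves the barrier, counted from the reactant at its lowest located minimum, by 0.2 kcal/mol: the two values count as about the same; both barriers are in electronic energy in the gas phase. For the whole step there is a reaction energy of -27.2 kcal/mol at M06-2X/6-311+G(d,p)//B3LYP-D3(BJ)/def2-SVP in the gas phase, in electronic energy, between the reactant and the product, each at its lowest located minimum.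

B: And ωB97X-D/def2-SVP, with the basis set of the optimisation?

A: The calculation arrives at a 23.4 kcal/mol barrier at ωB97X-D/def2-SVP//B3LYP-D3(BJ)/def2-SVP in the gas phase, in electronic energy, above the reactant at its lowest located minimum. Set against B3LYP-D3(BJ)/def2-SVP, ωB97X-D/def2-SVP//B3LYP-D3(BJ)/def2-SVP raises the barrier, counted from the reactant at its lowest located minimum, by 1.2 kcal/mol; both barriers are in electronic energy in the gas phase. The step as a whole has a reaction energy of -25.8 kcal/mol at ωB97X-D/def2-SVP//B3LYP-D3(BJ)/def2-SVP in the gas phase, in electronic energy, between the reactant and the product, each at its lowest located minimum.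

B: That leaves ωB97M-V/def2-TZVP.

A: The ring closure meets a 19.4 kcal/mol barrier at ωB97M-V/def2-TZVP//B3LYP-D3(BJ)/def2-SVP in the gas phase, in electronic energy, above the reactant at its lowest located minimum. Set against B3LYP-D3(BJ)/def2-SVP, ωB97M-V/def2-TZVP//B3LYP-D3(BJ)/def2-SVP lowers the barrier, counted from the reactant at its lowest located minimum, by 2.8 kcal/mol; both barriers are in electronic energy in the gas phase. From one end of the step to the other, the calculation has a reaction energy of -26.3 kcal/mol at ωB97M-V/def2-TZVP//B3LYP-D3(BJ)/def2-SVP in the gas phase, in electronic energy, between the reactant and the product, each at its lowest located minimum.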